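Note to self, one step to keep straight: `C[C:2]([O:1][C@@H:9](c1cccc([N+](=O)[O-])c1)[CH:6]=[CH2:8])=[CH2:4]>>C[C:2](=[O:1])[CH2:4][CH2:8]/[CH:6]=[CH:9]/c1cccc([N+](=O)[O-])c1`.

Seeing only these structures, the forecaster thought the substituents should tune the barrier only moderately. Before following that thought, read the drawing. O1 is bonded to C2 and to C9. C2 also carries a methyl group and is double-bonded to the methylene end C4. C9 carries C6 and an aryl ring with a nitro group in the meta position, and C6 is double-bonded to the methylene end C8. So the reactant holds a chain of six atoms: C4, C2, O1, C9, C6, C8. The two ends of that chain are the atoms that meet. C4-C8 forms and O1-C9 breaks. C2-O1 rises to a double bond. C9-C6 rises to a double bond. C4-C2 drops to a single bond. C6-C8 drops to a single bond. In the product C2 is a ketone carbon bearing O1, the methyl group and C4, and C6 and C9 share a trans double bond. The methyl group stays on C2 and the ring stays on C9. The stereocentre at C9 in the reactant is gone in the product, where C9 is an alkene carbon.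

As drawn, from left to right, this step is a Claisen-type [3,3]-sigmatropic rearrangement of an allyl vinyl or allyl aryl ether, sulfide or amine.

Back to the forecast. The methyl group on C2 should help the developing carbonyl and the partial positive character on that carbon, and that should lower the barrier slightly. The forecaster reasoned that the aryl ring on C9 would stabilise partial positive and radical-like character there as O1-C9 stretched. It also expected that ring to gain conjugation with the forming C9-C6 double bond. The forecaster thought the meta nitro group would withdraw electrons and blunt part of this benefit. The forecaster argued that the net effect of the ring should be a slight lowering of the barrier and a slight shift toward further bond breaking. The forecaster concluded that the barrier should come out somewhat below that of the bare parent system.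

The geometry came next in its reasoning. O1-C9 should be stretched a little beyond its value in the parent case, since the benzylic carbon was expected to tolerate positive charge. C4-C8 should still be long at the saddle point. The forecaster reasoned that bond making would trail bond breaking clearly, and it judged the transition state to be central.

Now the calculation. The setting, unless another is named: free energy (low modes after Grimme, 1 atm), ωB97X-D/def2-TZVP//B3LYP-D3(BJ)/def2-SVP, the gas phase, with a barrier measured from the reactant at its lowest located minimum. For the climb itself the calculation gives a 28.0 kcal/mol barrier above the reactant at its lowest located minimum, in free energy (low modes after Grimme, 1 atm) at ωB97X-D/def2-TZVP//B3LYP-D3(BJ)/def2-SVP in the gas phase. The blind forecast of 28.5 kcal/mol for the barrier in free energy (low modes after Grimme, 1 atm) above the reactant at its lowest located minimum at ωB97X-D/def2-TZVP//B3LYP-D3(BJ)/def2-SVP in the gas phase proved 0.5 kcal/mol too high, which counts as a hit. Across the whole step the computed result is a -25.0 kcal/mol reaction energy between the reactant and the product, each at its lowest located minimum, in free energy (low modes after Grimme, 1 atm) at ωB97X-D/def2-TZVP//B3LYP-D3(BJ)/def2-SVP in the gas phase.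

Next, the saddle point as a structure. The reacting atoms there form a ring of six atoms, in a chair. The optimised structure has a single imaginary frequency of 389i cm-1. Of the stretching of the two forming and breaking bonds in the imaginary mode, C4-C8 makes up 44%, and of the stretching of the two forming and breaking bonds in the imaginary mode, O1-C9 makes up 56%. The path runs in one stage.

On to the lengths, beginning with the new bond. Two values frame it: C4-C8 at 1.54 Å at the product end of the path and C4-C8 at 2.47 Å at the transition state. The forecast of 2.30 Å for C4-C8 proved 0.17 Å too short. The bond that breaks has its own pair: O1-C9 at 1.42 Å at the reactant end of the path and O1-C9 at 1.92 Å at the transition state. The forecast of 2.02 Å for O1-C9 proved 0.10 Å too long, which counts as a hit.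

What do the electrons do around the chain? Bond orders are Wiberg bond orders in the IAO basis and charges are IAO charges, at B3LYP-D3(BJ)/def2-SVP. The saddle point has a C4-C8 bond order of 0.25 at the transition state and an O1-C9 bond order of 0.43. Then the other bonds of the chain. The oxygen side and the alkene side carry a C2-O1 bond order of 1.32 and a C9-C6 bond order of 1.29. The two former double bonds carry a C4-C2 bond order of 1.53 and a C6-C8 bond order of 1.62. For charges, each atom goes beside its own reactant value. At the oxygen, the calculation pairs -0.36 e on O1 at the reactant end of the path with -0.44 e on O1 at the transition state. At one end of the chain it pairs -0.36 e on C4 at the reactant end of the path with -0.32 e on C4 at the transition state. At the other end it pairs -0.28 e on C8 at the reactant end of the path with -0.22 e on C8 at the transition state.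

How far have the two main bonds come? C4-C8 has covered 25% of the way to its product bond order, and O1-C9 has covered 54% of the way to its product bond order. The two forming and breaking bonds have made 40% of their change in bond order on average. For the pair, the calculation reports a synchronicity of 0.64 at the transition state. O1-C9 is further along than C4-C8 at the transition state.

Where the saddle point lies along the path: the blind forecast that the transition state would be central does not hold: the saddle point is early.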